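Exam question: along what path, and over what barrier, does the reaction `C[O:6][C:4]Cl.C[SiH:9](C)C>>C[O:6][C@H:4](Cl)[Si:9](C)(C)C` run? C4 carries a chlorine and the methoxy group, bound through O6. Si9 carries three methyl groups and H9. As drawn, from left to right, this step is an insertion of a singlet carbene into the Si-H bond of a hydrosilane. Two bonds form, C4-Si9 and C4-H9, and one breaks, Si9-H9.

From these structures the forecaster reasoned that the chlorine and the methoxy group would feed lone-pair density into the empty p orbital of C4. It reasoned that the methyl groups on Si9 would make H9 a good hydride donor. The forecaster expected the empty p orbital on C4 to reach for H9. Si9 would lag behind, and C4-H9 would change before C4-Si9. The path should run in two stages, hydride transfer and then silyl migration. The forecaster argued that the methoxy group would raise the cost of removing the hydride, and that the electron-rich silane would help. The forecaster judged that these two effects would fix the height of the barrier. The saddle should fall within the hydride transfer, with C4-H9 partly formed, Si9-H9 partly broken and C4-Si9 still long. The forecaster concluded that the transition state would be central.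

Now to the calculation. The level is B3LYP-D3(BJ)/def2-SVP in the gas phase and the energies are given in electronic energy, unless something else is named; a barrier is counted from the complex of the two partners. By bond order is meant the Wiberg bond order in the IAO basis, by charge the IAO charge. The atoms to watch are C4, Si9 and H9. 1% into the stretch of the path in which the bonds change, the electronic energy at B3LYP-D3(BJ)/def2-SVP in the gas phase stands at 3.8 kcal/mol above the complex of the two partners; C4-Si9 is 2.89 Å long (bond order 0.07), C4-H9 is 2.34 Å long (0.04), Si9-H9 is 1.50 Å long (0.87).

Where does the transition state lie? The transition state lies at 66% of the stretch of the path in which the bonds change. Around C4, 66% into the stretch of the path in which the bonds change, the electronic energy at B3LYP-D3(BJ)/def2-SVP in the gas phase stands at 11.5 kcal/mol above the complex of the two partners; C4-Si9 is 2.18 Å long (bond order 0.42), C4-H9 is 1.76 Å long (0.32), Si9-H9 is 1.58 Å long (0.57). At the transition state, C4-H9 is less advanced than C4-Si9, and at the transition state, Si9-H9 and C4-H9 are about equally far along. C4-Si9, which the forecaster expected still to be long at the saddle, is thus further along than forecast. The blind forecast that the transition state would be central holds: judged by how far the bond changes have come at the transition state, 41% on average (under 40% early, over 60% late), the transition state is central; the per cent of the stretch says where it lies on the way, which is another measure.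

How high is the transition state? The calculation finds a barrier in electronic energy above the complex of the two partners at ωB97M-V/def2-TZVP//B3LYP-D3(BJ)/def2-SVP in the gas phase that comes to 12.0 kcal/mol. Beside it stands a barrier in electronic energy above the complex of the two partners at B3LYP-D3(BJ)/def2-SVP in the gas phase that comes to 11.5 kcal/mol. The blind forecast of 10.0 kcal/mol for the barrier in electronic energy above the complex of the two partners at B3LYP-D3(BJ)/def2-SVP in the gas phase came out 1.5 kcal/mol too low, which counts as a hit.

Do the bonds change together or one after the other? The blind forecast that the path would run in two stages does not hold: along the path the bonds change in one stage. C4-Si9 reaches half of its change at 64% of the stretch of the path in which the bonds change; C4-H9 reaches half of its change at 74% of that stretch; Si9-H9 reaches half of its change at 73% of that stretch. As to the sequence, the blind forecast that C4-H9 would change before C4-Si9 along the path has the numbers leaning against it: they put C4-Si9 ahead, though not by enough on every measure for a firm call.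

The next atom to look at is H9, between C4 and Si9 in the drawn bonds that change. 98% into the stretch of the path in which the bonds change, the electronic energy at B3LYP-D3(BJ)/def2-SVP in the gas phase stands at 15.9 kcal/mol below the complex of the two partners; C4-Si9 is 1.99 Å long (bond order 0.74), C4-H9 is 1.14 Å long (0.89), Si9-H9 is 2.07 Å long (0.05). At 98% of that stretch the path is not yet at its end: the energy there lies 44.9 kcal/mol above the minimum at the product end of the path. The calculation gives a reaction energy of -60.8 kcal/mol in electronic energy between the minima at the two ends of the path at B3LYP-D3(BJ)/def2-SVP in the gas phase.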